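`CCC(=O)[C:5](/[CH:2]=[N:1]/C)=[CH:8]/[O:7][SiH:9](C)C`

A dimethylsilyl group, its silicon carrying one hydrogen, sits on O7, and a methyl group sits on N1, in the step `CCC(=O)[C:5](/[CH:2]=[N:1]/C)=[CH:8]/[O:7][SiH:9](C)C>>CCC(=O)/[C:5](=[CH:2]/[N:1](C)[SiH:9](C)C)[CH:8]=[O:7]`.

The step drawn here, read from left to right, is a 1,5-shift of a silyl group from oxygen to nitrogen.

What is the molecule on the left? It is a silyl enol ether and an imine in one chain. O7 stands on the alkene carbon C8, and N1 is the imine nitrogen, double-bonded to C2. C5 links the two arms and also bears a propanoyl group, whose ketone carbonyl lies outside the reacting chain.

What links the two reacting atoms? The chain O7, C8, C5, C2, N1 holds five atoms, with oxygen at one end and nitrogen at the other. C2 and C8 each carry one hydrogen.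

What is the molecule on the right? It is an enamine with silicon on its nitrogen, and it is also an aldehyde, with C8 as the aldehyde carbon and O7 as its oxygen. N1 is now a tertiary nitrogen.

Which bonds are new, and which are gone? N1-Si9 forms, joining silicon to the nitrogen. O7-Si9 breaks, leaving the oxygen free of silicon.

What becomes of the bonds along the chain? C8-O7 rises to a double bond. N1-C2 drops to a single bond. C5-C8 drops to a single bond as well, and the double bond at C5 now runs to C2.

Both reaction energies are differences between the reactant and the product, each at its lowest located minimum, product side less reactant side; a single level serves throughout, B3LYP-D3(BJ)/def2-SVP in the gas phase, for geometries and harmonic frequencies too; the class is one in which one molecule becomes another; each species counts as an ideal gas at 1 atm, 298.15 K. In electronic energy the reaction energy is -2.8 kcal/mol, in free energy -1.4 kcal/mol: this step's correction comes to +1.4 kcal/mol. The number of molecules stays the same, so translation and nearly all rotation carry over: the entropy term alone comes to +0.9 kcal/mol; the remaining +0.5 kcal/mol of the correction comes from zero-point energy and thermal enthalpy. Taking every class together, over 14,077 computed steps in which one molecule becomes another, none larger than 26 non-hydrogen atoms, around a median of 0.0 kcal/mol, four in five of the corrections lie from -1.7 kcal/mol to +2.8 kcal/mol; for a step whose class is not counted, that gives: the electronic reaction energy as it stands, margin 2.8 kcal/mol. Narrowed to this class (66 counted steps) the median correction is +1.4 kcal/mol and four in five fall between +0.3 kcal/mol and +2.5 kcal/mol; this step lies inside that range. To estimate the reaction energy in free energy of a further step of this class, add 1.4 kcal/mol to its electronic reaction energy and allow 1.1 kcal/mol (how far that range reaches from its median); what the margin covers is the correction's spread, not the error of a reaction energy. This step by the coarser rule: -2.8 kcal/mol unchanged, against -1.4 kcal/mol from the calculation, a gap of 1.4 kcal/mol, inside that rule's margin of 2.8 kcal/mol. With the class's median, -2.8 kcal/mol plus 1.4 kcal/mol, the estimate for this step, -1.4 kcal/mol, meets the computed value to the tenth; the nearer estimate is the class's.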